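Bonds to make and break, read off `C[SiH:5](C)[C:9](C1CCCC1)=[O:1]>>C[SiH:5](C)[O:1][C:9]C1CCCC1`: Si5-O1 is the new bond on the product side, and Si5-C9 is gone from it. The step drawn here, read from left to right, is a 1,2-shift of silicon from carbon to oxygen in an acylsilane.

Left side: the acylsilane `C[SiH:5](C)[C:9](=[O:1])C1CCCC1`. Its carbonyl carbon C9 has three partners: O1 through a double bond, Si5 through a single bond, and one carbon of a cyclopentyl ring. Si5 carries two methyl groups and one hydrogen, with C9 as its fourth partner. O1 is a terminal oxygen, bonded to C9 alone. The ring has five carbons, all saturated, and bears no further substituent.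

Right side: `C[SiH:5](C)[O:1][C:9]C1CCCC1`, a siloxycarbene. O1 now stands between two partners, Si5 and C9, and C9-O1 drops to a single bond. Note the carbon: C9 has two neighbours as drawn, O1 and the ring carbon, and bears no hydrogen, a divalent carbene centre. Si5 has O1 as its fourth partner, next to the two methyl groups and the hydrogen. Neither molecule carries a formal charge.

The two levels differ in how the energy is computed, not in the structures: the geometries are those of B3LYP-D3(BJ)/def2-SVP; electronic energies in the gas phase are used throughout; each reaction energy is taken between the reactant and the product, each at its lowest located minimum. This step's reaction energy reads 24.7 kcal/mol at M06-2X/def2-TZVP and 25.3 kcal/mol at ωB97M-V/def2-TZVP; that is a shift of +0.6 kcal/mol. For this class (105 counted steps), the shift has a median of +0.6 kcal/mol, eight of ten from +0.3 kcal/mol to +0.8 kcal/mol; this step, one of those counted, lies inside that span. Given a further step of the class, the estimate of the reaction energy at ωB97M-V/def2-TZVP is the value at M06-2X/def2-TZVP plus 0.6 kcal/mol, with a margin of 0.3 kcal/mol (how far that span reaches from its median); that margin is on the change of level alone. Worked on this step, 24.7 kcal/mol plus 0.6 kcal/mol makes 25.3 kcal/mol: the value at ωB97M-V/def2-TZVP, to the tenth.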